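`C[C@@]1(O)C[N@+:4]2(C)[CH-:1][C@H:9]12`

Three atoms, N4, C1 and C9, make up the ring in which the bonds change. In the reactant `C[C@@]1(O)C[N@+:4]2(C)[CH-:1][C@H:9]12` they close a three-membered ring: N4 bears a formal positive charge and a methyl group, C1 a formal negative charge, and C9 is also joined to the carbon that holds the methyl and hydroxyl groups.

Which bonds change on the way to `CC1(O)C[N:4](C)[CH:1]=[CH:9]1`? N4-C9 breaks, and the small ring opens. C1-C9 rises to a double bond. Both formal charges are gone in the product as drawn, and a five-membered ring remains.

How high is the barrier to this opening? A convention comes before the number: unless something else is named, an energy here is a free energy (low modes after Grimme, 1 M) at ωB97M-V/def2-TZVP on geometries from B3LYP-D3(BJ)/def2-SVP in the gas phase, and a barrier is counted from the minimum at the reactant end of the path. The calculation finds a barrier of 15.2 kcal/mol in free energy (low modes after Grimme, 1 M) above the minimum at the reactant end of the path at ωB97M-V/def2-TZVP//B3LYP-D3(BJ)/def2-SVP in the gas phase.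

What does such a barrier come to in time? Two quantities translate it. The rate constant is what transition state theory gives for a free-energy barrier at one stated temperature, for the gas phase. The half-life is the time at which half of the starting molecules are left at that rate constant.

How quick is the step at the one temperature treated? Transition state theory leads to an Eyring rate constant of 2.7 x 10^-5 s-1 at 195 K (-78 °C), from the free energy (low modes after Grimme, 1 M) barrier carried to that temperature. This rate constant yields a half-life of 7.2 h at 195 K (-78 °C), from the free energy (low modes after Grimme, 1 M) barrier carried to that temperature. That is about a working day.

Where does the half-life come to an hour? The computed barrier points to a temperature of -68 °C at which the half-life comes to one hour.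

How firmly do these times stand?

None of these times is sharper than the barrier behind it, and a barrier at this level may be off by 3 to 5 kcal/mol, which at room temperature is a factor of about 160 to 4,600 in rate.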